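Which bonds have to be made and broken in `c1ccc([C:8]#[N+:1][S-:6])cc1.CCOC(=O)C[C:9]#[CH:3]>>CCOC(=O)C[c:9]1[s:6][n:1][c:8](-c2ccccc2)[cH:3]1`, and what does each reacting atom carry?

Two bonds have to be made, C8-C3 and S6-C9, and the list of bonds to break is empty as drawn. C8-N1 and C3-C9 are each drawn triple in the reactants, and each is a ring bond in the product. As drawn, from left to right, this step is a 1,3-dipolar cycloaddition of a nitrile sulfide to an alkyne.

Take the nitrile sulfide, `c1ccc([C:8]#[N+:1][S-:6])cc1`. A phenyl ring sits on C8, C8 is triple-bonded to N1, and N1 is bonded to S6, the terminal atom of the chain. N1 carries a formal positive charge and S6 a formal negative charge. The partner is `CCOC(=O)C[C:9]#[CH:3]`, an ethyl ester with an alkyne at the far end of its acid chain. C3 is the terminal alkyne carbon and bears one hydrogen. C9 is the inner alkyne carbon and bears a methylene group, which joins the ester carbonyl carbon. The new bonds pair the ends of the two molecules: the phenyl-bearing C8 binds the hydrogen-bearing C3, and S6 binds C9, the carbon with the methylene group. The product, `CCOC(=O)C[c:9]1[s:6][n:1][c:8](-c2ccccc2)[cH:3]1`, is an isothiazole, a five-membered ring of S6, N1, C8, C3 and C9 with no formal charge on any atom.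

Each barrier stands above the separated molecules; every barrier here is an electronic energy at B3LYP-D3(BJ)/def2-SVP; a solvent model enters by single points alone, on the geometries optimised in the gas phase. From the gas phase to a conductor-like polarizable continuum model of acetonitrile this step's barrier goes from 5.3 kcal/mol to 8.8 kcal/mol; the shift with the change of medium is +3.5 kcal/mol. With 413 steps of this class counted, a median shift of +2.5 kcal/mol is found, and a span of +1.9 kcal/mol to +3.8 kcal/mol for eight of ten; this step is one of the counted; it lies within that span. When a further step of the class is taken up, to get the barrier in the conductor-like model of acetonitrile, add 2.5 kcal/mol to the one in the gas phase, the margin being 1.3 kcal/mol, the span's greatest distance from the median; the margin is on the shift alone, not on how true the continuum model is; with 1.3 kcal/mol of margin on 2.5 kcal/mol, eight cases of ten share the sign of the shift, while its size runs from +1.9 kcal/mol to +3.8 kcal/mol. Worked through for this step, 5.3 kcal/mol plus 2.5 kcal/mol equals 7.8 kcal/mol; computed in the conductor-like model of acetonitrile, the barrier is 8.8 kcal/mol; the two lie 1.0 kcal/mol apart, inside the margin; had nothing been added, 3.5 kcal/mol would lie between the two.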